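Question: along what path does the step `CC1(C(=O)C(F)(F)F)CC[C:2](=[O+:4][O-:3])CC1>>CC1(C(=O)C(F)(F)F)CC[C:2]2(CC1)[O:4][O:3]2` run, how far has the bond change come at its transition state, and how high is its barrier?

Answer: C2-O3 has to form, and C2-O4 drops to a single bond. The two oxygen atoms are bonded to each other on both sides of the arrow, and that link stays in place. In the drawn product a three-membered ring of one carbon and two oxygens shares its carbon with the six-membered ring. As drawn, from left to right, this step is a closure of a carbonyl oxide to a dioxirane.

What sits on the reacting atoms? C2 is a ring carbon, and besides O4 its only neighbours are two methylene groups of the ring. O4 carries the formal positive charge and O3 the formal negative charge, and O3 is bonded to nothing but O4. The ring carbon across from C2 bears a methyl group and a carbonyl group with a trifluoromethyl group on it; two methylene groups lie between that carbon and C2 along either side of the ring.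

Several things are open. How far has C2-O3 come at the transition state? Do the charges on C2 and O3 shift on the way there? Does the change take place in one stretch, or does the path hold a stop?

The bond orders are of Wiberg's kind, in the IAO basis and the charges are IAO charges, at B3LYP-D3(BJ)/def2-SVP. The optimised structures have C2-O3 measuring 2.04 Å at the transition state and C2-O3 measuring 1.39 Å at the product end of the path. The saddle point carries a bond order of 0.33 for C2-O3 at the transition state and a bond order of 1.37 for C2-O4. C2-O3 has covered 5% of the way to its product bond order. The saddle point is early.

Now the charges on the two atoms being joined. The calculation has O3 with a charge of -0.46 e at the reactant end of the path and O3 with a charge of -0.45 e at the transition state. For the carbon the figures are C2 with a charge of 0.30 e at the reactant end of the path and C2 with a charge of 0.43 e at the transition state.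

As for the course of the path, along the path the bonds change in one stage.

What remains is the height of the climb to that saddle point, and the place where the step ends. Unless something else is named, an energy here is a free energy (low modes after Grimme, 1 atm) at ωB97M-V/def2-TZVP on geometries from B3LYP-D3(BJ)/def2-SVP in the gas phase and a barrier is counted from the minimum at the reactant end of the path. The climb comes out as a 19.3 kcal/mol barrier in free energy (low modes after Grimme, 1 atm) above the minimum at the reactant end of the path at ωB97M-V/def2-TZVP//B3LYP-D3(BJ)/def2-SVP in the gas phase. The step closes with a -22.5 kcal/mol reaction energy in free energy (low modes after Grimme, 1 atm) between the minima at the two ends of the path at ωB97M-V/def2-TZVP//B3LYP-D3(BJ)/def2-SVP in the gas phase.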